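What happens to the atoms in the step `c1c[c:4]([S@@+:1]([CH2-:8])[CH2:2][CH3:5])ccn1>>c1c[c:4]([S:1][CH3:8])ccn1.[CH2:2]=[CH2:5]`, and what barrier does it have?

Start with the bonds that have to be made and broken: H5-C8 forms, H5-C5 breaks and C2-S1 breaks. The step drawn here, read from left to right, is an alpha',beta elimination of a free sulfonium ylide over five centres, the ylide carbon taking the beta hydrogen, giving an alkene and a sulfide.

The reactant is a sulfonium ylide. Its sulfur, S1, carries a formal positive charge and three carbon groups: the methylene carbon C8, which carries a formal negative charge and two hydrogens; an ethyl group, with C2 bonded to S1 and C5 bonded to C2; and a pyridine ring, bonded through C4. That ring has six atoms, with its nitrogen opposite C4. S1 is a stereocentre as drawn. C5 is a methyl carbon with three hydrogens, H5 among them, and C2 has two hydrogens. H5 passes from C5 to C8, and C8 ends as a methyl group on sulfur. C5-C2 rises to a double bond, and these two carbons leave as ethene, a neutral molecule with two hydrogens on each carbon. The other product is a neutral sulfide, in which S1 has two carbon neighbours, C8 and C4.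

Each barrier stands above the reactant at its lowest located minimum; the level is B3LYP-D3(BJ)/def2-SVP throughout, and the kind of energy is electronic; the geometries are those optimised in the gas phase, and a solvent model enters by single-point energies on them. For this step the calculation gives a barrier of 11.2 kcal/mol in the gas phase and of 12.8 kcal/mol in a conductor-like polarizable continuum model of acetonitrile, and the shift is +1.6 kcal/mol. With 62 steps of this class counted, this change of medium moves the barrier by +1.2 kcal/mol in the median; +0.3 kcal/mol to +2.2 kcal/mol covers eight of ten steps; this step, itself counted, lies within that span. With a further step of the class in view, the class's rule gives that step's barrier in the conductor-like model of acetonitrile as the one in the gas phase plus 1.2 kcal/mol; the margin on that is 1.0 kcal/mol, the farthest that the span runs from its median; the margin is as wide as the shift scatters in the class and says nothing of a model's accuracy; with 1.0 kcal/mol of margin on 1.2 kcal/mol, eight cases of ten share the sign of the shift, while its size runs from +0.3 kcal/mol to +2.2 kcal/mol: which way is settled, how far is not. With this step's own numbers the rule reads 11.2 kcal/mol plus 1.2 kcal/mol, or 12.4 kcal/mol; the calculation in the conductor-like model of acetonitrile gives 12.8 kcal/mol, and that leaves 0.4 kcal/mol, inside the margin; with nothing added the gap would be 1.6 kcal/mol. On the same geometries the more reliable ωB97M-V/def2-TZVP gives this step a gas-phase barrier of 20.6 kcal/mol.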